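`O=[C:4]=[CH:2]F.C[C:9]1=[CH:6]C1`

Two carbon-carbon bonds have to be made in this step: C2-C9 forms and C4-C6 forms. No bond of either molecule is given up altogether. C2-C4, drawn double in the fluorinated partner `O=[C:4]=[CH:2]F`, drops to a single bond, and C6-C9, the ring double bond of `C[C:9]1=[CH:6]C1`, drops to a single bond as well. C2 bears the fluorine and C4 the oxygen; C9 bears the methyl group and C6 a hydrogen. The four labelled carbons close a four-membered ring in `C[C@:9]12C[C@H:6]1[C:4](=O)[C@@H:2]2F`, which shares its C6-C9 edge with the three-membered ring already present in the hydrocarbon. The product is thus a bicyclic ketone in which fluorine and methyl sit on neighbouring carbons.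

The stationary points of this case, the saddle point and the minima on both sides of it, were optimised at B3LYP-D3(BJ)/def2-SVP in the gas phase. All other levels discussed below are single points on those structures. A convention has to be fixed at the outset: unless something else is named, an energy here is an electronic energy at B3LYP-D3(BJ)/def2-SVP in the gas phase, and a barrier is counted from the separated molecules.

How high does the saddle point lie above the two separate molecules? The optimisation level itself yields a barrier of 1.9 kcal/mol in electronic energy above the separated molecules at B3LYP-D3(BJ)/def2-SVP in the gas phase. What does the product side look like? For the closed bicycle the same treatment yields a reaction energy of -65.4 kcal/mol in electronic energy between the separate, relaxed molecules of the two sides at B3LYP-D3(BJ)/def2-SVP in the gas phase.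

What remains open is how these two numbers read elsewhere. We begin with the level that shares its name in part with the level of the geometries. Here the step shows a barrier of 6.4 kcal/mol in electronic energy above the separated molecules at B3LYP/6-31G(d)//B3LYP-D3(BJ)/def2-SVP in the gas phase. As for the difference, set against B3LYP-D3(BJ)/def2-SVP, B3LYP/6-31G(d)//B3LYP-D3(BJ)/def2-SVP raises the barrier, counted from the separated molecules, by 4.5 kcal/mol, both in electronic energy in the gas phase. The accompanying single points on the minima lead to a reaction energy of -61.8 kcal/mol in electronic energy between the separate, relaxed molecules of the two sides at B3LYP/6-31G(d)//B3LYP-D3(BJ)/def2-SVP in the gas phase.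

The third level is unrelated in name to either of the others. The computed value is a barrier of 4.6 kcal/mol in electronic energy above the separated molecules at M06-2X/6-311+G(d,p)//B3LYP-D3(BJ)/def2-SVP in the gas phase. For the product side it gives a reaction energy of -65.9 kcal/mol in electronic energy between the separate, relaxed molecules of the two sides at M06-2X/6-311+G(d,p)//B3LYP-D3(BJ)/def2-SVP in the gas phase. What is shown is limited to these three levels and this single saddle point, and for the remaining comparison, set against B3LYP-D3(BJ)/def2-SVP, M06-2X/6-311+G(d,p)//B3LYP-D3(BJ)/def2-SVP raises the barrier, counted from the separated molecules, by 2.7 kcal/mol, both in electronic energy in the gas phase.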